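`C[N@+:2](c1ccco1)([CH2:9][C:4]#[CH:1])[O-:5]>>C[N:2](c1ccco1)[O:5][CH:1]=[C:4]=[CH2:9]`

`C[N@@+:2](c1ccccc1)([CH2:9][C:4]#[CH:1])[O-:5]>>C[N:2](c1ccccc1)[O:5][CH:1]=[C:4]=[CH2:9]`

The pair shown is made of two reactions of a single class: each time, from left to right as drawn, a [2,3] shift of propargylamine N-oxides to O-allenyl hydroxylamines.

The single change between the two structures is the ring on N2: the 2-furyl member carries a five-membered ring with one oxygen atom, the phenyl member a six-membered ring of carbon atoms. On the left-hand side of each reaction stands a neutral molecule with two formal charges, a positive one on N2 and a negative one on O5. N2 has four neighbours: O5, a methyl group, the ring and C9, a methylene carbon that leads on to C4 and the terminal carbon C1, joined by a triple bond. On the right-hand side stands a molecule with no formal charges, in which N2 has three neighbours and O5 carries the chain of C1, C4 and C9 as an allene, with C9 as its methylene end. The bond changes are the same in both reactions. The C1-O5 bond is new on the right-hand side, and the C9-N2 bond is gone. C1-C4, triple on the left-hand side, is double on the right-hand side, and C4-C9, single on the left-hand side, is double there too. On each side of the reaction the ring sits on N2, an atom whose bonds change, and the ring carbon attached to N2 stands two bonds from O5.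

Only the kind of energy changes; level and medium stay B3LYP-D3(BJ)/def2-SVP and the gas phase; the structures of reactants and products were optimised once, at B3LYP-D3(BJ)/def2-SVP, and their harmonic frequencies come from that level too; two reaction energies within 1.0 kcal/mol of each other are too close to call; otherwise the more negative one is named as the lower; for both members the reaction energy is taken between the reactant and the product, each at its lowest located minimum, right-hand side less left-hand side; a molecule's zero-point-corrected energy takes in, beside the electronic energy, the energy that its harmonic vibrations keep at absolute zero.

In electronic energy the 2-furyl member shows a reaction energy of -27.4 kcal/mol, the phenyl member one of -25.5 kcal/mol, so that the 2-furyl member lies 1.9 kcal/mol lower.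

In the zero-point-corrected energy the reaction energy of the 2-furyl member is -28.0 kcal/mol and that of the phenyl member -26.1 kcal/mol; the two differ by 1.9 kcal/mol, with the 2-furyl member the lower.

On paper, the phenyl member's reaction forwards and the 2-furyl member's backwards add up to an exchange, whose energy is the phenyl member's reaction energy less the 2-furyl member's.

From electronic energy to the zero-point-corrected energy, -0.6 kcal/mol is the shift of the 2-furyl member's reaction energy and -0.6 kcal/mol that of the phenyl member's: the difference stays at +1.9 kcal/mol, the same to the tenth.

In this class, where 46 pairs of 36 reactions are counted, one reaction energy shifts by 0.7 kcal/mol and a pair's difference by 0.1 kcal/mol (median sizes); in eight pairs out of ten the difference changes by 0.1 kcal/mol at most; ranking is possible in electronic energy for 25 pairs: in the zero-point-corrected energy the ranking comes out the same in 23, opposite in none, too close to call in 2; this pair is one of the pairs counted for the class.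

Looking ahead to the next pair of this class, estimate the difference in the zero-point-corrected energy by the one in electronic energy; eight times out of ten the two lie within 0.1 kcal/mol; in 23 of the 25 ranked pairs the lower member stays the same; for a single reaction energy the median shift is 0.7 kcal/mol: at least twice a difference's 0.1 kcal/mol; the counts compare one setting with the other and give no verdict on the harmonic treatment.

The rule holds exactly here: the difference is the same to the tenth at both settings; the 2-furyl member stays the lower member, in electronic energy and in the zero-point-corrected energy.

How often such an estimate holds was counted on some computed cases of the class; for further cases it may hold less often.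

On the same geometries the more reliable ωB97M-V/def2-TZVP gives electronic reaction energies of -20.2 kcal/mol for the 2-furyl member and -18.3 kcal/mol for the phenyl member.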